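In `COC(=O)[C:6]1=[C:4](C(F)(F)F)[C@H:10]2[CH:7]=[CH:2][C@@H:1]1[CH2:8][CH2:11]2>>COC(=O)[c:6]1[c:4](C(F)(F)F)[cH:10][cH:7][cH:2][cH:1]1.[CH2:8]=[CH2:11]`, an ester group sits on C6 and a trifluoromethyl group on C4, and these two carbons share a drawn double bond. As drawn, from left to right, this step is a retro-Diels-Alder loss of an alkene from a bicyclooctadiene to an arene. The reactant has two bridgehead carbons, C1 and C10, each bearing one hydrogen and joined by three bridges of two carbons each. C1 is bonded to C6, and C10 is bonded to C4. The ester group therefore stands on the carbon next to C1, and the trifluoromethyl group on the carbon next to C10. The second bridge, C2 and C7, is an unsubstituted double bond with one hydrogen on each carbon; C2 is bonded to C1, and C7 to C10. The third bridge is saturated: two methylene groups, with C8 on C1 and C11 on C10. Any two bridges close a six-membered ring through the bridgeheads, and the drawing holds three such rings. The two bonds that break are C1-C8 and C10-C11, which tie the saturated bridge to the bridgeheads. That bridge departs as ethene, and C8-C11 rises to a double bond. The four bonds C10-C4, C10-C7, C6-C1 and C1-C2, single in the reactant, gain double-bond character. C4-C6 and C2-C7, drawn double in the reactant, become bonds of the new benzene ring. In that ring the ester group and the trifluoromethyl group stand on neighbouring carbons, and C1, C2, C7 and C10 each bear one hydrogen. Gas phase, electronic energies, barriers from the reactant at its lowest located minimum; the geometries come from B3LYP-D3(BJ)/def2-SVP. At B3LYP/def2-SVP this step's barrier is 29.9 kcal/mol, at B3LYP-D3(BJ)/def2-SVP 28.5 kcal/mol: a move by -1.4 kcal/mol. Eight of ten of the 78 steps of its class computed alike show a move between -1.5 kcal/mol and -0.8 kcal/mol, with a median of -1.0 kcal/mol: this step lies inside that span. Add the class's median to a barrier at B3LYP/def2-SVP: in eight of ten or more of these steps the sum lay within 0.5 kcal/mol of the barrier at B3LYP-D3(BJ)/def2-SVP; on a next step of the class allow for as much. For this step too the sum came within the allowance: 28.9 kcal/mol, 0.4 kcal/mol from its barrier at B3LYP-D3(BJ)/def2-SVP.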